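The forecaster could see two drawn structures, the list of bonds that change, and the method that was going to be applied. It could see no energy, no length and no charge from the calculation itself. The starting material is `C#CC(N)[C-]=[NH2+]` and the product is `C#C/C(N)=C/N`; with labels the whole step reads `C#C[CH:6](N)[C-:7]=[NH2+:8]>>C#C/[C:6](N)=[CH:7]/[NH2:8]`.

What the drawings say is simple enough. H6 sits on C6, the carbon that also carries the amino group and the alkynyl group. Next door is C7, drawn with a negative charge and doubly bonded to a positively charged N8. In the product both formal charges are gone. C6-H6 breaks, C7-H6 forms, C6-C7 rises to a double bond, and C7-N8 drops to a single bond. The hydrogen hops from one carbon to its neighbour, so the three reacting atoms C6, C7 and H6 make up a ring of three at the transition state.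

The forecaster reasoned that the charged drawing hides an amino-substituted carbene centre at C7. It expected the hydrogen to travel with its electron pair toward that carbon. The forecaster argued that the amino and alkynyl groups on C6 should ease the departure of H6. It also thought that donation from N8 would make C7 a poorer place for the hydrogen to land, and that this would keep a real barrier in place. Weighing the two against each other, the forecaster should be read as settling on a value between the extremes it pictured. The forecaster judged that the neutral conjugated product would make the step strongly downhill, and that this should pull the transition state toward the reactant side. From that it expected the breaking bond to be only somewhat stretched, and it expected the forming bond to be still long.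

Now to the calculation, geometry before energy. The bond about to be given up starts with C6-H6 measuring 1.11 Å at the reactant end of the path. The saddle point shows C7-H6 at 1.35 Å and C6-H6 at 1.33 Å at the transition state. For what follows, bond orders are Wiberg bond orders in the IAO basis and charges are IAO charges, at B3LYP-D3(BJ)/def2-SVP. The calculation gives a C7-H6 bond order of 0.41 at the transition state and a C6-H6 bond order of 0.45. As a gauge of position, on average the two forming and breaking bonds stand at 47% of their change in bond order. The travelling hydrogen appears as H6 with a charge of 0.17 e at the reactant end of the path and then as H6 with a charge of 0.21 e at the transition state.

On the energies, barriers are counted from the minimum at the reactant end of the path; unless something else is named they are given in electronic energy, in the gas phase, at ωB97M-V/def2-TZVP//B3LYP-D3(BJ)/def2-SVP. The calculation gives a barrier of 24.9 kcal/mol in electronic energy above the minimum at the reactant end of the path at ωB97M-V/def2-TZVP//B3LYP-D3(BJ)/def2-SVP in the gas phase. For the whole step it gives a reaction energy of -37.0 kcal/mol in electronic energy between the minima at the two ends of the path at ωB97M-V/def2-TZVP//B3LYP-D3(BJ)/def2-SVP in the gas phase.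

That leaves the verdicts, item by item. On the climb, the blind forecast of 22.0 kcal/mol for the barrier in electronic energy above the minimum at the reactant end of the path at ωB97M-V/def2-TZVP//B3LYP-D3(BJ)/def2-SVP in the gas phase came out 2.9 kcal/mol too low. On where the saddle point lies, the blind forecast that the transition state would be early does not hold: this is a central transition state. On the new bond, the blind forecast of 1.40 Å for C7-H6 at the transition state came out 0.05 Å too long, which counts as a hit. On the old bond, the forecast of 1.30 Å for C6-H6 came out 0.03 Å too short, which counts as a hit.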